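The methoxycarbonyl member: `COC(=O)[C:3]1=[CH:2][CH:7]=[CH:9][C@H:4]1[SiH3:5]>>COC(=O)[C:3]1([SiH3:5])[CH:2]=[CH:7][CH:9]=[CH:4]1`. The methoxy member: `CO[C:3]1=[CH:2][CH:7]=[CH:9][C@@H:4]1[SiH3:5]>>CO[C:3]1([SiH3:5])[CH:2]=[CH:7][CH:9]=[CH:4]1`. The two reactions shown share their class: either one, taken from left to right as drawn, is a [1,5]-sigmatropic shift of a silyl group around a cyclopentadiene ring.

Same in both reactions: a five-membered ring of carbons, C2, C3, C4, C7 and C9, a silyl group centred on Si5, and one identical set of bond changes, so I'll write those down a single time. Left-hand side of each reaction: a cyclopentadiene with C4 as the saturated ring carbon, carrying Si5 and one hydrogen, while C3 is a ring double-bond carbon carrying the varied group. Right-hand side: an isomer with C3 as the saturated ring carbon, carrying Si5 and the varied group, while C4 is a ring double-bond carbon. Bond changes: Si5-C3 forms and Si5-C4 breaks. C2-C7 rises to a double bond, as does C4-C9. C3-C2 drops to a single bond, as does C7-C9. The one group that changes is the substituent on C3: in the methoxycarbonyl member an ester group attached through its carbonyl carbon, in the methoxy member a methoxy group attached through its oxygen. Position, for my own reference: on both sides this group sits directly on C3, an atom whose bonds change. On the left-hand side C3 is bonded to C4, the carbon holding Si5; on the right-hand side the group shares C3 with Si5.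

The four reaction energies are electronic energies, computed at B3LYP-D3(BJ)/def2-SVP; both reaction energies are defined alike: the difference between the reactant and the product, each at its lowest located minimum, with the left-hand side subtracted; structures are not part of the comparison: reactants and products are the gas-phase ones in both media; a difference of 1.0 kcal/mol or less is too close to call; above that, the lower reaction energy is the more negative or less positive one. In the gas phase, 6.6 kcal/mol is computed as the reaction energy of the methoxycarbonyl member, 14.8 kcal/mol as that of the methoxy member; the difference comes to 8.2 kcal/mol, and the lower value belongs to the methoxycarbonyl member. For the reaction energy in a conductor-like polarizable continuum model of acetonitrile the calculation returns 6.8 kcal/mol for the methoxycarbonyl member and 14.8 kcal/mol for the methoxy member: a difference of 8.0 kcal/mol, and the methoxycarbonyl member lies lower. The methoxy member's reaction energy less the methoxycarbonyl member's equals the energy of an exchange on paper, in which the methoxy member's reaction runs forwards and the methoxycarbonyl member's backwards. The step from the gas phase to the conductor-like model of acetonitrile changes the reaction energy of the methoxycarbonyl member by +0.2 kcal/mol and that of the methoxy member by 0.0 kcal/mol; the difference reads +8.2 kcal/mol in the gas phase and +8.0 kcal/mol in the conductor-like model of acetonitrile and so changes by 0.2 kcal/mol. For 127 pairs from 106 reactions of the class, a pair's difference changes by a median of 0.4 kcal/mol, against 0.2 kcal/mol for a reaction energy alone, both as sizes; in eight pairs out of ten the change is 0.6 kcal/mol or less; for the 108 pairs that can be ranked in the gas phase, the ranking in the conductor-like model of acetonitrile is the same in 104, reversed in none and too close to call in 4; this pair is part of that count. On a further pair from this class, the difference in the conductor-like model of acetonitrile can be put equal to the one in the gas phase, a rule that is off by 0.6 kcal/mol or less eight times out of ten; the ranking is kept in 104 of 108 ranked pairs; single reaction energies are shifted no more than differences in this class: 0.2 kcal/mol against 0.4 kcal/mol in the median; what is measured is the change of medium, not the error of the continuum model. Carried over unchanged, this pair's difference would be off by 0.2 kcal/mol, within the 0.6 kcal/mol allowed; the methoxycarbonyl member stays the lower member, in the gas phase and in the conductor-like model of acetonitrile.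

How often such an estimate holds was counted on some computed cases of the class; for further cases it may hold less often.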